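`COC(=O)C1CC[C:1](=[O+:7][O-:9])[CH2:2]C1`

Which bonds does this step make and break, and what stands at its reacting atoms? C1 of the reactant `COC(=O)C1CC[C:1](=[O+:7][O-:9])[CH2:2]C1` is a ring carbon that bears the carbonyl oxide unit: a double bond to O7, with O9 at the end of the chain. Beside it stands C2, a ring methylene carbon that holds H2. The drawing puts a formal plus charge on O7 and a formal minus charge on O9. The ring has six atoms. A methyl ester group sits on the ring atom three bonds from C1 either way round. The product `COC(=O)[C@H]1CC[C:1]([O:7][OH:9])=[CH:2]C1` is a cyclohexene with a hydroperoxide group on C1, its chain running from O7 to O9 and ending in H2. As drawn, from left to right, this step is a 1,4-shift of a hydrogen from the syn alkyl group of a carbonyl oxide to its end oxygen. On the reactant side, the atoms between H2 and O9 are C2, C1 and O7. H2 passes from C2 to O9: H2-O9 is the new bond, and H2-C2 is gone. C2-C1 rises to a double bond, and C1-O7 drops to a single bond. On the product side, O7 and O9 carry no formal charge, and C2 holds one hydrogen. A reaction energy is the difference between the reactant and the product, each at its lowest located minimum; the comparison is of electronic energies in the gas phase; the two levels differ in how the energy is computed, not in the structures: the geometries are those of B3LYP-D3(BJ)/def2-SVP. At M06-2X/def2-TZVP this step's reaction energy is -22.9 kcal/mol; at ωB97M-V/def2-TZVP it is -21.2 kcal/mol; the shift is +1.7 kcal/mol. Among the 63 steps counted for this class, the shift has its median at +1.7 kcal/mol; +1.3 kcal/mol to +2.2 kcal/mol holds eight of ten; this step is among those counted and lies inside that span. For a further step in this class, the class's rule gives that step's reaction energy at ωB97M-V/def2-TZVP as the one at M06-2X/def2-TZVP plus 1.7 kcal/mol; 0.5 kcal/mol is the margin (how far that span reaches from its median); it is the shift's spread that the margin measures: how near either level comes to the true value is another matter. Worked on this step, -22.9 kcal/mol plus 1.7 kcal/mol makes -21.2 kcal/mol: the value at ωB97M-V/def2-TZVP, to the tenth; taken over unchanged, the value at M06-2X/def2-TZVP would lie 1.7 kcal/mol from the one at ωB97M-V/def2-TZVP.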